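`C1CC1[CH2:5][OH:6].C[CH:4]=[O:8]`

The carbinol carbon C5 of cyclopropylmethanol, `C1CC1[CH2:5][OH:6]`, carries a cyclopropyl ring, the hydroxyl group O6-H6, the hydrogen H5 and one further hydrogen; the carbonyl carbon C4 of acetaldehyde, `C[CH:4]=[O:8]`, carries a methyl group and one hydrogen, and is double-bonded to O8. The reaction as drawn is `C1CC1[CH2:5][OH:6].C[CH:4]=[O:8]>>C1CC1[CH:5]=[O:6].C[CH2:4][OH:8]`. As drawn, from left to right, this step is an uncatalysed transfer of two hydrogens from an alcohol to a carbonyl group. Two bonds break, H5-C5 and O6-H6, and two bonds form, H5-C4 and H6-O8. C5-O6 rises to a double bond and C4-O8 drops to a single bond. New in `[O:6]=[CH:5]C1CC1` is the aldehyde group: C5 now bears the ring, one hydrogen and the doubly bonded O6. New in ethanol, `C[CH2:4][OH:8]`, are the methylene group at C4, which now bears the former H5, and the hydroxyl group O8-H6. Measured from the separated molecules, the two barriers share one level, B3LYP-D3(BJ)/def2-SVP in the gas phase, which also gave geometries and harmonic frequencies; in this class two molecules meet at the saddle point. Vibrations keep half a quantum each even at absolute zero: the zero-point energy; its change on the way to the saddle point goes into the barrier. This step's barrier: 20.2 kcal/mol in electronic energy, 17.7 kcal/mol with zero-point energy; the correction is -2.5 kcal/mol. The class is counted over 131 steps: their median correction is -2.4 kcal/mol, and four in five of them fall between -2.9 kcal/mol and -2.0 kcal/mol; the step told here lies inside that range. To estimate a further step of this class, take 2.4 kcal/mol off its electronic barrier and expect to be within 0.5 kcal/mol, as for at least four in five counted steps. The rule's answer for this step is 17.8 kcal/mol, the calculated barrier 17.7 kcal/mol; they part by 0.1 kcal/mol: inside the margin. B3LYP-D3(BJ)/def2-SVP puts this step's electronic barrier too low: on the same geometries ωB97M-V/def2-TZVP gives 28.9 kcal/mol.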